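Where does the moving hydrogen stand at the transition state of the step below, and what does the step cost? The reaction as drawn is `c1(c2c(ncn1)n(nc2C#C)[C@@H]1CCC[N:5]([CH2:2]1)C(C=C)=O)N.c1ccc2c(C(=O)[N:6]([O:1])C2=O)c1>>[C@@H]1(n2nc(C#C)c3c(N)ncnc32)CCC[N:5](C(C=C)=O)[CH:2]1.c1ccc2c(C([N:6](C2=O)[OH:1])=O)c1`. Read left to right, the step is a hydrogen atom transfer to the phthalimide N-oxyl radical.

Across the arrow, H2 is bonded to C2 in the substrate and to O1 in the product on the right. The substrate holds a saturated six-membered ring with one nitrogen. C2 lies in that ring between N5 and the ring carbon that carries the fused bicyclic unit. N5 bears the carbonyl of an acrylamide. In the phthalimide oxyl, O1 sits on N6, and N6 stands between the two carbonyl groups. As drawn, the radical centre is O1 on the left and C2 on the right. H2-O1 forms and C2-H2 breaks.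

How long are these two bonds at the transition state? The calculation's saddle point shows 1.26 Å for H2-O1 and 1.29 Å for C2-H2 at the transition state. Those two lengths stand beside C2-H2 of length 1.09 Å in the path's first minimum and an H2-O1 distance of 0.99 Å in the path's last minimum.

The bonds beside the moving hydrogen deserve a question too. N5-C2 and N6-O1 are drawn as single bonds on both sides of the arrow. Do their lengths differ between the pictures? The computed structures have N5-C2 measuring 1.46 Å at the start of the path, an N5-C2 distance of 1.40 Å at the transition state and an N5-C2 distance of 1.38 Å at the end of the path. On the oxyl side, the optimised structures give N6-O1 measuring 1.25 Å at the reactant end of the path, an N6-O1 distance of 1.32 Å in the transition state and an N6-O1 distance of 1.36 Å at the end of the path.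

How high, then, is the climb to this transition state? For the energies, gas-phase free energy (low modes after Grimme, at 298 K and 1 atm) is meant, counted from the partners' complex. Both geometries and energies were produced by OrbMol v2, a neural network potential. The potential imitates ωB97M-V/def2-TZVPD. A small network taught on like steps at the potential's target DFT level adjusted the electronic energies and left the geometries unchanged. In the calculation, the step has a barrier that comes to 15.0 kcal/mol. And where do the products lie? The same calculation assigns the step an energy of reaction of 3.4 kcal/mol, from one end of the path to the other, with the products still together as one complex. Just one starting arrangement and conformer of the partners was followed. The drawing leaves out a hydrogen bond from the former H2 to a ring nitrogen (three bonds from C2), present at the end. Thermal terms stem from the uncorrected potential.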